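The reaction as drawn is `C=C/[CH:8]=[N+:2](\C)[CH2-:3].CO[CH:7]=[CH2:9]>>C=C[C@H:8]1[N:2](C)[CH2:3][CH2:9][C@H:7]1OC`. The dipole `C=C/[CH:8]=[N+:2](\C)[CH2-:3]` carries a vinyl group on C8 and a methyl group on N2, and C3 is a methylene end. The partner `CO[CH:7]=[CH2:9]` has its methoxy group on C7, and C9 is the methylene end of the alkene. The second member puts a methylseleno group in that place, as in `C[Se][CH:7]=[CH2:9]`, and leaves the rest as drawn. The varied group sits directly on a reacting atom. C8-C7 forms at that atom, and C3-C9 forms at the other end of the alkene. The two new bonds close a ring of five atoms: C8, N2, C3, C9 and C7.

What should the swap on C7 do to the barrier? The forecaster reasoned that the dipole would give electrons into the empty orbital of the alkene. It thought that both heteroatoms would make the alkene a reluctant partner through their lone pairs. The oxygen lone pair should overlap well with the alkene and push that empty orbital up. To the forecaster, the selenium lone pair would overlap poorly. The low-lying antibonding orbital of the carbon-selenium bond should pull the empty orbital down. The forecaster expected the methylseleno member to have the lower barrier, and it guessed a size for the gap.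

For the energies, the level here is ωB97M-V/def2-TZVP//B3LYP-D3(BJ)/def2-SVP in the gas phase and the kind of energy electronic energy, save where another is named; a barrier is measured from the separated molecules. The blind forecast that the methylseleno member would have the lower barrier holds: the barrier in electronic energy above the separated molecules at ωB97M-V/def2-TZVP//B3LYP-D3(BJ)/def2-SVP in the gas phase for the methoxy member, 4.8 kcal/mol, is higher than that for the methylseleno member, -1.4 kcal/mol. On the size of the gap, the blind forecast of 3.0 kcal/mol for the gap by which the methylseleno member would lie below the other, both barriers taken in electronic energy above the separated molecules at ωB97M-V/def2-TZVP//B3LYP-D3(BJ)/def2-SVP in the gas phase, came out 3.2 kcal/mol too small. Across the change on C7, the calculation has it that the barrier in electronic energy above the separated molecules at ωB97M-V/def2-TZVP//B3LYP-D3(BJ)/def2-SVP in the gas phase of the methylseleno member lies 6.2 kcal/mol below that of the methoxy member.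

What do the two transition states show? Here, by bond order is meant the Wiberg bond order in the IAO basis, at B3LYP-D3(BJ)/def2-SVP. For the place on the path, the transition state is early in both members.

The first bond to ask about forms at the atom that carries the group. In the optimised structures, C8-C7 at the transition state of the methoxy member, 2.53 Å, is shorter than that bond at the transition state of the methylseleno member, 2.62 Å. In bond order, C8-C7 has made 24% of its change in bond order at the transition state of the methoxy member, and C8-C7 has made 19% of its change in bond order at the transition state of the methylseleno member.

The other new bond joins the two methylene ends, C3 and C9. At that end, C3-C9 at the transition state of the methylseleno member, 2.35 Å, is longer than that bond at the transition state of the methoxy member, 2.26 Å. By the same measure, C3-C9 has made 34% of its change in bond order at the transition state of the methoxy member, and C3-C9 has made 29% of its change in bond order at the transition state of the methylseleno member.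

Where does the step end? The product `C=C[C@@H]1[C@H](OC)CCN1C` holds the methoxy group on the new ring, and `C=C[C@H]1[C@@H]([Se]C)CCN1C` holds the methylseleno group there. For the whole step, the reaction energy in electronic energy between the separate, relaxed molecules of the two sides at ωB97M-V/def2-TZVP//B3LYP-D3(BJ)/def2-SVP in the gas phase for the methylseleno member, -67.3 kcal/mol, is lower than that for the methoxy member, -64.8 kcal/mol.

A second pair of barriers stands beside the first, and the barrier in electronic energy above the separated molecules at B3LYP-D3(BJ)/def2-SVP in the gas phase for the methylseleno member, -4.0 kcal/mol, is lower than that for the methoxy member, 1.5 kcal/mol.

Does the C3-C9 distance at the transition state go along with the barrier here?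

In this pair the lower barrier in electronic energy above the separated molecules at ωB97M-V/def2-TZVP//B3LYP-D3(BJ)/def2-SVP in the gas phase goes with the longer C3-C9 distance at the transition state.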